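`C[C:7]1=[CH:3][C:8](=O)[C@:5]1(C)F`

The bonds to watch are C8-C5, C8-C3, C7-C5 and C3-C7, in this reaction: `C[C:7]1=[CH:3][C:8](=O)[C@:5]1(C)F>>C/[C:7]([CH:3]=[C:8]=O)=[C:5](\C)F`. The step drawn here, read from left to right, is an electrocyclic ring opening of a cyclobutenone to a vinylketene.

The starting material `C[C:7]1=[CH:3][C:8](=O)[C@:5]1(C)F` is a four-membered carbon ring, and going round it the atoms are C7, C3, C8 and C5. C8 is the carbonyl carbon, with its oxygen doubly bonded. C3 bears one hydrogen and is doubly bonded to C7, and C7 bears a methyl group. C5 is the saturated ring carbon. It bears a methyl group and a fluorine, and with C7 and C8 as its ring neighbours it carries four different groups, drawn as one definite stereocentre. The fluorine therefore stands on one end of the bond that has to be cut, with the carbonyl carbon C8 on the other end.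

One bond breaks: C8-C5 breaks, and that opens the ring. The other three bonds stay between the same atoms and change only in order. C3-C7 drops to a single bond, C8-C3 rises to a double bond, and C7-C5 rises to a double bond. Nothing is added and nothing leaves, so the two sides of the reaction are isomers.

The product `C/[C:5](F)=[C:7](\C)[CH:3]=[C:8]=O` is an open chain. C8 now carries two double bonds, one to oxygen and one to C3, which makes the ketene end of the molecule. C5 is now an alkene carbon bearing methyl and fluorine, and its stereocentre is gone. As drawn, the two methyl groups stand on the same side of the new double bond between C7 and C5.

B3LYP-D3(BJ)/def2-SVP, gas phase, for energies, geometries and harmonic frequencies alike; in this class one molecule passes through the saddle point, and both barriers count from the reactant at its lowest located minimum. The energy that vibrations keep at absolute zero, the zero-point energy, differs between starting point and saddle point: that difference is added. The barrier goes from 34.9 kcal/mol in electronic energy to 32.9 kcal/mol with zero-point energy: by -2.0 kcal/mol. In the 606 reactions counted for this class the median correction is -1.7 kcal/mol, four in five from -1.9 kcal/mol to -1.5 kcal/mol. For a further reaction of the class: its electronic barrier less 1.7 kcal/mol, margin 0.2 kcal/mol: enough in at least four of five counted reactions. Here: 34.9 kcal/mol less 1.7 kcal/mol leaves 33.2 kcal/mol, against 32.9 kcal/mol computed: 0.3 kcal/mol apart, outside the margin.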